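`O[NH:1][C:6](=[O:5])[CH:9]=[CH2:2]`

The bonds to be made and broken in this reaction lie among the labelled atoms N1, C2 and C6: `O[NH:1][C:6](=[O:5])[CH:9]=[CH2:2]>>O[NH:1][CH2:2][CH:9]=[C:6]=[O:5]`.

What changes in this step is this: a carbon-nitrogen bond forms, a carbon-nitrogen bond breaks, a carbon-carbon single bond becomes a double bond and a carbon-carbon double bond becomes a single bond; the class of this step holds steps that start from one molecule, taken from two public data sets and computed anew, that share one pattern of such changes with it. Membership goes by the changing bonds and by which of them share an atom, not by what else the molecule bears; the largest member has 9 non-hydrogen atoms.

What is the reactant? It is a hydroxamic acid built on an acryloyl group. C6 is the carbonyl carbon: it carries O5 by a double bond, and C9 and N1 each by a single bond. C9 bears one hydrogen and a double bond to C2, the methylene end of the chain. N1 bears one hydrogen and a hydroxyl group.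

Which bonds change between these atoms? N1-C2 forms at the methylene end, and N1-C6 breaks at the carbonyl carbon. C9-C2 drops to a single bond, and C6-C9 rises to a double bond.

Which atoms make up the ring at the saddle point? N1, C2, C9 and C6 form a ring of four atoms there, and O5 lies outside it.

What is new in the product? The product is a ketene: C6 now bears two double bonds, to O5 and to C9, and no nitrogen. C2 now bears two hydrogens and N1, with its hydroxyl group.

The two barriers are taken from the minimum at the reactant end of the path; one level serves throughout, B3LYP-D3(BJ)/def2-SVP in the gas phase, for geometries and harmonic frequencies too; in this class one molecule passes through the saddle point. Vibrations keep half a quantum each even at absolute zero: the zero-point energy; its change on the way to the saddle point goes into the barrier. This step's barrier goes from 58.3 kcal/mol in electronic energy to 57.0 kcal/mol with zero-point energy: by -1.3 kcal/mol. 165 of this class's steps give a median correction of -1.8 kcal/mol; their middle four fifths span -2.9 kcal/mol to -1.1 kcal/mol; the step told here lies inside that range. Taking 1.8 kcal/mol off the electronic barrier of each of these steps gave the one with zero-point energy to within 1.1 kcal/mol in at least four cases in five: the margin to keep. Checked on this step itself: 56.5 kcal/mol from the rule, 57.0 kcal/mol from the calculation, a distance of 0.5 kcal/mol, inside the margin.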